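Student: How high is the boat barrier for this rearrangement, and what does its transition state look like?

Tutor: Let us start where a forecaster started who saw only the drawn structures and no number. To the forecaster, this was a thermal sigmatropic shift of a diene with two terminal double bonds, a Cope rearrangement. The reactant is `c1ccc(O[C@@H:7]([CH2:8][CH:3]=[CH2:9])[CH:4]=[CH2:5])cc1` and the product is `c1ccc(O/[CH:7]=[CH:4]/[CH2:5][CH2:9][CH:3]=[CH2:8])cc1`. Read the labels off those two drawings. C7 carries the phenoxy oxygen and is joined to C8 and to C4. The single bond C8-C7 breaks. Between the two terminal methylene carbons the bond C9-C5 forms. C3-C8 rises to a double bond, and so does C7-C4. C9-C3 drops to a single bond, and so does C4-C5. At the transition state the reacting atoms form a ring of six atoms, and the path asked about is the boat.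

Now the reasoning toward the barrier. The forecaster reasoned that the boat should lie above the alternative chair, and it thought the cause would be an unfavourable interaction between the central carbons of the two allyl fragments and their eclipsed arrangement. The forecaster assumed the barrier of an unsubstituted diene as a base and expected a penalty for the boat on top of it. The forecaster argued that an oxygen lone pair on C7 would weaken the stretching bond. It reasoned that the oxygen would end up on a double bond in the product, and it expected a gain from that as well. Both effects should, in the forecaster's view, take something off the barrier of the parent diene.

Then the geometry. The forecaster expected the breaking bond to be the longer of the two at the saddle point, since the oxygen was thought to make that side somewhat dissociative. The forecaster pictured both distances as more extended than they would be in a chair. With both bond orders expected to stand midway, the forecaster judged that the transition state would be central.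

So much for what can be said from the drawings. The optimised saddle point is a true one, with a single imaginary frequency of 483i cm-1. Begin with the bond that closes. The optimised structure has C9-C5 measuring 2.29 Å at the transition state, and the same bond ends as C9-C5 measuring 1.55 Å at the product end of the path. The blind forecast of 2.15 Å for C9-C5 at the transition state was 0.14 Å too short, which counts as a hit. The bond that opens starts as C8-C7 measuring 1.54 Å at the reactant end of the path, and the calculation finds C8-C7 measuring 2.27 Å at the transition state. On that distance, the forecast of 2.25 Å for C8-C7 was 0.02 Å too short, which counts as a hit.

Lengths alone do not tell how far each bond has come, and for that we need bond orders. A word on what they mean: bond orders are Wiberg bond orders in the IAO basis and charges are IAO charges, at B3LYP-D3(BJ)/def2-SVP. The saddle point shows C9-C5 with a bond order of 0.35 at the transition state and C8-C7 with a bond order of 0.36. Counted as progress, C9-C5 has made 36% of its change in bond order, while C8-C7 has made 63% of its change in bond order. On average the two forming and breaking bonds stand at 49% of their change in bond order. As for where the saddle point lies between the two ends, the blind forecast that the transition state would be central holds: this is a central transition state.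

That leaves your question about the height. The convention comes before any energy: what follows is electronic energy at ωB97M-V/def2-TZVP on geometries from B3LYP-D3(BJ)/def2-SVP in the gas phase wherever nothing else is named, with each barrier counted from the reactant at its lowest located minimum. The two sides of the reaction are connected by a reaction energy of -1.0 kcal/mol in electronic energy between the separate, relaxed molecules of the two sides at ωB97M-V/def2-TZVP//B3LYP-D3(BJ)/def2-SVP in the gas phase. For the climb through the boat the calculation gives a barrier in electronic energy above the reactant at its lowest located minimum at ωB97M-V/def2-TZVP//B3LYP-D3(BJ)/def2-SVP in the gas phase that comes to 47.4 kcal/mol. Set against that value, the blind forecast of 40.5 kcal/mol for the barrier in electronic energy above the reactant at its lowest located minimum at ωB97M-V/def2-TZVP//B3LYP-D3(BJ)/def2-SVP in the gas phase was 6.9 kcal/mol too low.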